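Start with me at the reactant end of the path, with every bond still as drawn. Copy the reaction into your notes: `CC[CH:4]=[N+:3]=[N-:2].COC(OC)[C:5]#[CH:1]>>CC[C@@H:4]1[N:3]=[N:2][C:5](C(OC)OC)=[CH:1]1`. The step drawn here, read from left to right, is a 1,3-dipolar cycloaddition of a diazo compound to an alkyne.

Read the two partners one at a time. Take the diazo compound, `CC[CH:4]=[N+:3]=[N-:2]`. You see that C4 carries an ethyl group and one hydrogen and is doubly bonded to N3. N3 bears the formal plus charge, and N2, the terminal nitrogen, bears the formal minus charge. Now take the alkyne, `[CH:1]#[C:5]C(OC)OC`. Its triple bond is C1-C5. C1 carries a hydrogen, and C5 carries a carbon with two methoxy groups on it.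

Now look at the right-hand side and count round the ring with me: C4, N3, N2, C5, C1. That makes five atoms. Two bonds form to close this ring, C4-C1 and N2-C5. So the end of the alkyne that bears the hydrogen meets C4, and the end that bears the methoxy groups meets N2. C4-N3 drops to a single bond. C1-C5, triple in the alkyne, is double in the ring. N3 and N2 are joined by a double bond in the ring and carry no formal charge there. The ethyl group stays on C4 and the methoxy groups stay on their carbon at C5.

Two conventions now, for all that comes. Throughout, unless something else is named, an energy here is an electronic energy at B3LYP-D3(BJ)/def2-SVP in the gas phase and a barrier is counted from the complex of the two partners. In the same way, charges are IAO charges and bond orders are Wiberg bond orders in the IAO basis.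

Keep your eye on two pairs of atoms, C4 with C1 and N2 with C5. In the calculation, at 4% of the stretch of the path in which the bonds change, the electronic energy at B3LYP-D3(BJ)/def2-SVP in the gas phase is 10.8 kcal/mol above the complex of the two partners, with C4-C1 at 2.59 Å (bond order 0.07), N2-C5 at 2.64 Å (0.05).

Where does the transition state lie? The transition state lies at 31% of the stretch of the path in which the bonds change.

How high is the climb to it? The calculation gives a barrier of 16.5 kcal/mol above the complex of the two partners, in electronic energy at B3LYP-D3(BJ)/def2-SVP in the gas phase. Right beside it stands a barrier of 17.3 kcal/mol above the complex of the two partners, in electronic energy at ωB97M-V/def2-TZVP//B3LYP-D3(BJ)/def2-SVP in the gas phase.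

Is this transition state early or late? At the transition state the two forming bonds stand, on average, at 25% of their change in bond order; under 40% counts as early and over 60% as late, so it is early; the per cent of the stretch measures something else, the place on the way.

Along the path the bonds change in one stage.

Go back now to C4-C1 and N2-C5, and read them once more. On the computed path, at 75% of the stretch of the path in which the bonds change, the electronic energy at B3LYP-D3(BJ)/def2-SVP in the gas phase is 15.7 kcal/mol below the complex of the two partners, with C4-C1 at 1.67 Å (bond order 0.91), N2-C5 at 1.88 Å (0.75). At 75% of that stretch the path is not yet at its end: the energy there lies 34.1 kcal/mol above the minimum at the product end of the path. The computed step comes with a reaction energy of -49.8 kcal/mol between the minima at the two ends of the path, in electronic energy at B3LYP-D3(BJ)/def2-SVP in the gas phase.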